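`FC(F)(F)c1ccc(-[c:7]2[n:5][n:3][cH:4][n:8][n:1]2)cc1.C[C:9]#[CH:6]>>C[C:9]1=[CH:6][C@@H:4]2[N:3]=[N:5][C@@:7]1(c1ccc(C(F)(F)F)cc1)[N:1]=[N:8]2`

`Br[c:7]1[n:5][n:3][cH:4][n:8][n:1]1.C[C:9]#[CH:6]>>C[C:9]1=[CH:6][C@H:4]2[N:3]=[N:5][C@:7]1(Br)[N:1]=[N:8]2`

The two reactions shown share their class: either one, taken from left to right as drawn, is a Diels-Alder reaction of an azine with an alkyne.

Same in both reactions: the left-hand side is two molecules, and one of them is propyne, with the methyl group on C9 and a hydrogen on C6. The other is a six-membered ring of four nitrogens and two carbons, running C7, N5, N3, C4, N8, N1 and back to C7, with a hydrogen on C4. The right-hand side is one bicyclic molecule: C4 and C7 are the bridgeheads, joined by three two-atom bridges, namely N5-N3, N1-N8 and C9-C6.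

The right-hand side has two bonds that the left-hand side lacks: C7-C9 and C4-C6. No bond between two atoms is gone outright. C9-C6 drops from a triple to a double bond. C7-N1, C7-N5, N8-C4 and N3-C4 each drop to a single bond, and N1-N8 and N5-N3 each rise to a double bond.

The one changed group sits on C7, an atom whose bonds change, on both sides of each reaction: a ring carbon on the left, a bridgehead on the right. In the 4-(trifluoromethyl)phenyl member a phenyl carbon is bonded directly to C7, and the trifluoromethyl group stands para to that carbon, further off. In the bromo member a bromine atom is bonded directly to C7.

Either member's reaction energy is a difference between the separate, relaxed molecules of the two sides: right-hand side less left-hand side; neither kind of energy has structures of its own: structures and harmonic frequencies are those of B3LYP-D3(BJ)/def2-SVP; lower means further towards the negative; at 1.0 kcal/mol or less apart, two reaction energies are too close to call; the reaction energies compared come from the single level B3LYP-D3(BJ)/def2-SVP, for the gas phase; free energy is meant at 298.15 K, with each molecule as an ideal gas at 1 atm; a product that is one molecule has less free motion than the two reactants had, and only the free energy counts that loss of entropy.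

Taken in electronic energy, the reaction energy is -35.9 kcal/mol in the 4-(trifluoromethyl)phenyl member's case and -39.8 kcal/mol in the bromo member's; the bromo member's reaction energy is the lower of the two, by 3.9 kcal/mol.

In free energy, -19.8 kcal/mol is computed as the reaction energy of the 4-(trifluoromethyl)phenyl member, -23.8 kcal/mol as that of the bromo member: the bromo member is lower in reaction energy by 4.0 kcal/mol.

Subtracting the 4-(trifluoromethyl)phenyl member's reaction energy from the bromo member's gives the energy of a formal exchange: the bromo member's reaction forwards, the 4-(trifluoromethyl)phenyl member's backwards.

On going from electronic energy to free energy the reaction energy of the 4-(trifluoromethyl)phenyl member shifts by +16.1 kcal/mol, the one of the bromo member by +16.0 kcal/mol; that takes the difference from -3.9 kcal/mol to -4.0 kcal/mol: a change of 0.1 kcal/mol.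

For this class the count runs over 100 pairs, which draw on 84 reactions: a pair's difference changes by a median of 1.0 kcal/mol, against 16.9 kcal/mol for a reaction energy alone, both as sizes; in eight pairs out of ten the change is 1.6 kcal/mol or less; for the 82 pairs that can be ranked in electronic energy, the ranking in free energy is the same in 77, reversed in none and too close to call in 5; the pairs counted for the class include this pair.

If a further pair from the class is to be judged, estimate the difference in free energy by the one in electronic energy; eight times out of ten the two lie within 1.6 kcal/mol; the lower member stays the lower in 77 of 82 pairs that can be ranked; one reaction energy alone shifts by 16.9 kcal/mol in the median, at least double the 1.0 kcal/mol of a difference; the accuracy of the harmonic treatment is not what these counts test.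

This pair: a change of 0.1 kcal/mol in the difference, within the 1.6 kcal/mol that covers eight pairs in ten; in electronic energy as in free energy, the lower reaction energy belongs to the bromo member.

How often such an estimate holds was counted on some computed cases of the class; for further cases it may hold less often.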